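What did the forecaster have to work from? It had the two drawn structures, the nitrile `[H]/N=[C:4](/[C:9]#[N:3])C(=C)N` and the isonitrile `[H]/N=[C:4](/[N+:3]#[C-:9])C(=C)N`, the list of bonds that change, and the method to be used. It had no energy, no distance and no bond order. The drawing itself says this: C4 carries an imine nitrogen, a vinyl carbon with an amino group, and the cyano group through C9. In the product the same diatomic unit is attached to C4 through N3. C4-C9 breaks and C4-N3 forms, and the three reacting atoms make a ring of three atoms at the saddle point.

From this the forecaster reasoned that the cyano unit would pivot side-on over C4 with its triple bond kept. It pictured C4 bound to both ends of that unit at once, so that both partial bonds should be stretched beyond ordinary single bonds. The forecaster expected C4-N3 to be the longer of the two, because nitrogen would come in from the side through a dative-like contact. The forecaster judged the isonitrile to be the less stable isomer, and it reasoned that the transition state should therefore be late. On the barrier, the forecaster argued that a strong bond to a triply bonded carbon would have to be given up for a weaker one. It thought the pi system on C4 might trim the cost somewhat, but it expected the climb from the nitrile side to stay very high.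

What has to be known first is the geometry of the triangle. The starting point is a C4-C9 distance of 1.46 Å at the reactant end of the path, and the optimised saddle point shows a C4-C9 distance of 1.72 Å at the transition state. On this breaking bond, the forecast of 1.82 Å for C4-C9 came out 0.10 Å too long, which counts as a hit. How close has nitrogen come? The same structure has a C4-N3 distance of 1.79 Å, to be set beside a C4-N3 distance of 1.39 Å at the product end of the path. The blind forecast of 1.90 Å for C4-N3 at the transition state came out 0.11 Å too long, which counts as a hit.

Is this stationary point a true saddle? It carries a single imaginary frequency of 483i cm-1, and the path has a single stage.

Distances alone do not say how far the bonding has changed, and a definition is needed: by bond order is meant the Wiberg bond order in the IAO basis, by charge the IAO charge, at B3LYP-D3(BJ)/def2-SVP. With that settled, the calculation finds a bond order of 0.56 for C4-C9 at the transition state and a bond order of 0.43 for C4-N3. In terms of progress, on average the two forming and breaking bonds stand at 44% of their change in bond order. Where, then, does the saddle point lie along the path? Here the blind forecast that the transition state would be late does not hold: the transition state is central.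

How high is the climb? A convention comes before the number: what follows is electronic energy at ωB97M-V/def2-TZVP on geometries from B3LYP-D3(BJ)/def2-SVP in the gas phase wherever nothing else is named, with each barrier counted from the minimum at the reactant end of the path. The end points are separated by a reaction energy in electronic energy between the minima at the two ends of the path at ωB97M-V/def2-TZVP//B3LYP-D3(BJ)/def2-SVP in the gas phase that comes to 15.4 kcal/mol. For the shift from the nitrile the computed result is a 51.7 kcal/mol barrier in electronic energy above the minimum at the reactant end of the path at ωB97M-V/def2-TZVP//B3LYP-D3(BJ)/def2-SVP in the gas phase. Against that value, the blind forecast of 57.0 kcal/mol for the barrier in electronic energy above the minimum at the reactant end of the path at ωB97M-V/def2-TZVP//B3LYP-D3(BJ)/def2-SVP in the gas phase came out 5.3 kcal/mol too high.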